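`N#C[C:9]1=[C:11](C#N)[C@H:5]2[CH2:1][CH2:8][C@@H:2]1[CH:6]=[C:3]2c1ccccc1F`

A cyano group sits on C9, a second cyano group sits on C11, and a phenyl ring bearing fluorine ortho to its link sits on C3, in the reaction `N#C[C:9]1=[C:11](C#N)[C@H:5]2[CH2:1][CH2:8][C@@H:2]1[CH:6]=[C:3]2c1ccccc1F>>N#C[c:9]1[c:11](C#N)[cH:5][c:3](-c2ccccc2F)[cH:6][cH:2]1.[CH2:1]=[CH2:8]`. The step drawn here, read from left to right, is a retro-Diels-Alder loss of an alkene from a bicyclooctadiene to an arene.

How are these carbons joined in the reactant? C5 and C2 are the two bridgeheads, each with one hydrogen. Three bridges connect them. One is the double bond C11-C9, with C11 attached to C5 and C9 attached to C2. The second is the double bond C6-C3, with C3 attached to C5 and C6 attached to C2. The third is the saturated bridge, with the methylene carbon C1 attached to C5 and the methylene carbon C8 attached to C2. C5 therefore has the cyano-bearing C11 and the aryl-bearing C3 as neighbours, while C2 has the cyano-bearing C9 and C6, which carries one hydrogen and no substituent.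

Which bonds break? Two do: C5-C1 and C2-C8, the links between the saturated bridge and the bridgeheads. The bonds to the cyano groups, to the fluorinated phenyl ring and to hydrogen all remain in place.

What becomes of the saturated bridge? C1-C8, a single bond in the reactant, rises to a double bond. C1 and C8 are now the two methylene ends of ethene, `C=C`.

What is new in the other product? C2, C3, C5, C6, C9 and C11 now form a benzene ring, `N#C[c:9]1[cH:2][cH:6][c:3](-c2ccccc2F)[cH:5][c:11]1C#N`. The single bonds C5-C11, C5-C3, C9-C2 and C2-C6 and the double bonds C11-C9 and C6-C3 have become its six ring bonds. The ring bears its two cyano groups on neighbouring carbons, and the fluorinated phenyl ring stands para to C9. C2, C5 and C6 each bear one hydrogen.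

B3LYP-D3(BJ)/def2-SVP for energies, geometries and harmonic frequencies alike, an ideal gas at 298.15 K and 1 atm; in this class one molecule passes through the saddle point, and barriers count from the reactant at its lowest located minimum. Added here are the changes in zero-point energy and thermal enthalpy and the entropy term, which is minus the temperature times the change in entropy. 31.6 kcal/mol in electronic energy, 28.1 kcal/mol in free energy: a correction of -3.5 kcal/mol. The entropy term alone comes to -0.9 kcal/mol: a single molecule keeps its translation and nearly all its rotation on the way to the saddle point. 113 reactions of the class are counted: their median correction is -3.0 kcal/mol, and four of five run from -3.4 kcal/mol to -2.7 kcal/mol; here it lies under that range. What to try on a further reaction of the class: take off 3.0 kcal/mol, allow a margin of 0.4 kcal/mol; at least four cases in five stayed inside that. What the median correction gives here, 28.6 kcal/mol, misses the computed 28.1 kcal/mol by 0.5 kcal/mol: outside the margin.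

How often such an estimate holds was counted on some computed cases of the class; for further cases it may hold less often.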